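In `CC[C@:4]1(c2cccc(Cl)c2)[CH2:5][C:8](=O)[O:3]1>>CC[C:4](c1cccc(Cl)c1)=[O:3].O=[C:8]=[CH2:5]`, the bonds that have to break are C5-C4 and O3-C8, and the two that gain double-bond character are C5-C8 and C4-O3. The step drawn here, read from left to right, is a [2+2] cycloreversion of a beta-lactone to a ketene and a carbonyl compound. The reactant `CC[C@:4]1(c2cccc(Cl)c2)[CH2:5][C:8](=O)[O:3]1` is one molecule built on a four-membered ring whose members run C4, C5, C8, O3 and back to C4. All four bonds named above are bonds of that ring, and every bond of the ring changes in the step. C4 carries O3, C5, an ethyl group and a meta-chlorophenyl group. These are four different substituents, and C4 is a stereocentre as drawn. C5 is a methylene carbon between C4 and C8, with two hydrogens and no other substituent. C8 is the carbonyl carbon of the ring ester: it is bonded to C5, to the ring oxygen O3 and, by a double bond, to an unlabelled oxygen. That carbonyl group stays double on both sides of the arrow. The chlorine stands on the aromatic ring, meta to the carbon bonded to C4, and neither the ethyl group nor the aromatic ring has a bond that changes in the step. Loss of C5-C4 and O3-C8 opens the ring and gives two molecules. One product, `CC[C:4](=[O:3])c1cccc(Cl)c1`, is a ketone in which C4 bears O3 as its carbonyl oxygen beside the ethyl and meta-chlorophenyl groups, and C4 is no longer a stereocentre. The other, `[CH2:5]=[C:8]=O`, is ketene, in which C8 is doubly bonded to C5 and to its oxygen, and C5 is a terminal methylene. The geometries come from B3LYP-D3(BJ)/def2-SVP; the barriers, electronic energies in the gas phase, count from the reactant at its lowest located minimum. This step's barrier reads 53.8 kcal/mol at M06-2X/def2-TZVP and 55.2 kcal/mol at ωB97M-V/def2-TZVP, a move by +1.4 kcal/mol. Of its class 161 steps are computed alike: for them that move has a median of +0.7 kcal/mol, and eight of ten lie between +0.1 kcal/mol and +1.6 kcal/mol: this step lies inside that span. In eight of ten or more of these steps the class's median, added to the barrier at M06-2X/def2-TZVP, gave the barrier at ωB97M-V/def2-TZVP to within 0.9 kcal/mol: on a next step of the class computed alike allow for that much. Tried on this step: 54.5 kcal/mol expected, 55.2 kcal/mol found at ωB97M-V/def2-TZVP: off by 0.7 kcal/mol, inside the allowance.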